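The forecaster saw two drawn molecules, the product, the list of bonds that change, and the note that the six reacting atoms meet in an endo, s-cis ring. It saw no energy, no length and no bond order. Everything it said had to come from the drawings.

What do the drawings show? Here partner A is `C/[CH:2]=[CH:7]/[CH:3]=[CH:6]/Cl`, which bears C2, C3, C6 and C7, and partner B is `[CH2:5]=[CH:1]C=O`, which bears C1 and C5. In partner A a methyl group stands on C2 and a chlorine on C6, and these two carbons are the ends of the four-carbon chain. In partner B the aldehyde group stands on C1, while C5 is a plain methylene end. The product `C[C@H:2]1[CH:7]=[CH:3][C@@H:6](Cl)[CH2:5][C@H:1]1C=O` is a six-membered ring. To reach it, C2-C1 forms and C6-C5 forms. C7-C3 rises to a double bond. C2-C7, C3-C6 and C1-C5 each drop to a single bond.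

Which of the two new bonds would be the shorter at the saddle point? The forecaster reasoned that the aldehyde group pulls electron density out of its alkene and that C5 would be the carbon most depleted. It thought that the methyl group donates into the chain, so that the larger frontier density should fall on the remote end, C6. The forecaster concluded that C6-C5 would be the tighter contact. The forecaster judged the C2-C1 contact to be electronically weaker and expected its two substituted carbons to keep a greater distance.

How high would the climb be? The forecaster pictured an unactivated chain meeting a mild acceptor. It reasoned that the aldehyde group should ease the climb relative to a bare alkene, that the methyl group at a reacting end should add cost, and that the chlorine should help only weakly.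

Where on the way would the saddle point lie? The forecaster reasoned that one bond would be about midway and the other only starting, so the structure should lie between the two ends, and its guess was central.

Now the geometry. The optimised saddle point has C6-C5 measuring 2.07 Å at the transition state. On this contact, the forecast of 2.12 Å for C6-C5 is 0.05 Å longer than the calculated value and counts as a hit.

The other new bond joins the methyl-bearing carbon to the carbon with the aldehyde group. The same structure shows C2-C1 measuring 2.48 Å. The forecast of 2.45 Å for C2-C1 is 0.03 Å shorter than the calculated value and counts as a hit.

Next the energy, which needs a convention: unless something else is named, an energy here is an electronic energy at ωB97M-V/def2-TZVP on geometries from B3LYP-D3(BJ)/def2-SVP in the gas phase, and a barrier is counted from the separated molecules. On the geometry level itself the calculation yields a barrier in electronic energy above the separated molecules at B3LYP-D3(BJ)/def2-SVP in the gas phase that comes to 10.0 kcal/mol. The refined single point gives a barrier in electronic energy above the separated molecules at ωB97M-V/def2-TZVP//B3LYP-D3(BJ)/def2-SVP in the gas phase that comes to 17.0 kcal/mol. As to this height, the blind forecast of 19.5 kcal/mol for the barrier in electronic energy above the separated molecules at ωB97M-V/def2-TZVP//B3LYP-D3(BJ)/def2-SVP in the gas phase lies 2.5 kcal/mol over the calculated value.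

The remaining question is how far the bonds have come when the top is reached. A word on the measure: bond orders are Wiberg bond orders in the IAO basis and charges are IAO charges, at B3LYP-D3(BJ)/def2-SVP. By that measure C6-C5 stands at 45% of its change in bond order at the transition state, and C2-C1 stands at 24% of its change in bond order. Over the pair, on average the two forming bonds stand at 35% of their change in bond order. For the place of the saddle point on the path, the blind forecast that the transition state would be central does not hold: this is an early transition state.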